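Question: how do the four rival paths of this rearrangement compare at their transition states and in their barriers?

In the starting structure `CO[C@H:1]([CH:8]=[CH2:7])[CH2:4][C:6](c1ccccc1)=[CH2:3]`, C1 carries the methoxy group and one hydrogen. C1 is joined to C8, and the double bond of C8 runs to the methylene end C7. The other carbon neighbour of C1 is the methylene carbon C4, which leads on to C6. C6 carries the phenyl group and a double bond to the methylene end C3. The boat Z-alkene and chair E-alkene paths are drawn from this form; the boat E-alkene and chair Z-alkene paths are drawn from `CO[C@@H:1]([CH:8]=[CH2:7])[CH2:4][C:6](c1ccccc1)=[CH2:3]`, its mirror image at C1. The hand drawn is arbitrary, as either enantiomer can take any of these paths.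

The bonds that change can be read off the reaction `CO[C@H:1]([CH:8]=[CH2:7])[CH2:4][C:6](c1ccccc1)=[CH2:3]>>CO/[CH:1]=[CH:8]\[CH2:7][CH2:3][C:6](c1ccccc1)=[CH2:4]`. C7-C3 forms and C1-C4 breaks. C8-C1 rises to a double bond, and so does C4-C6, while C7-C8 and C6-C3 each drop to a single bond. The methoxy group ends up on a double bond, and the phenyl group stays on C6.

All four paths make and break these same bonds, and in each the reacting atoms form a ring of six atoms at the transition state. The paths differ in the shape of that ring and in the alkene geometry of the product. The ring is a boat or a chair, and the product is the Z-alkene `C=C(CC/C=C\OC)c1ccccc1` or the E-alkene `C=C(CC/C=C/OC)c1ccccc1`.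

Three questions are open. How long are C7-C3 and C1-C4 at each transition state? How high is each barrier? Does the barrier go with either distance?

Bond orders are Wiberg bond orders in the IAO basis and charges are IAO charges, at B3LYP-D3(BJ)/def2-SVP. Take the two boat paths to begin with. C7-C3 at the transition state of the boat Z-alkene path, 2.28 Å, is longer than C1-C4, 2.23 Å. At the transition state of the boat Z-alkene path, C7-C3 is less advanced than C1-C4. C1-C4 at the transition state of the boat E-alkene path, 2.19 Å, is shorter than C7-C3, 2.29 Å. At the transition state of the boat E-alkene path, C1-C4 is further along than C7-C3. Now the two chair paths. C1-C4 at the transition state of the chair E-alkene path, 2.01 Å, is shorter than C7-C3, 2.11 Å. C1-C4 at the transition state of the chair Z-alkene path, 2.08 Å, is shorter than C7-C3, 2.15 Å. As for the position along the path, the transition state is central in all four paths.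

The energies come next, and the level is ωB97M-V/def2-TZVP//B3LYP-D3(BJ)/def2-SVP in the gas phase and the energies are given in electronic energy, unless something else is named; a barrier is counted from the reactant at its lowest located minimum. The four barriers can now be set in a row: in rising order of the barrier in electronic energy above the reactant at its lowest located minimum at ωB97M-V/def2-TZVP//B3LYP-D3(BJ)/def2-SVP in the gas phase: the chair Z-alkene path, 36.8 kcal/mol, and the chair E-alkene path, 37.6 kcal/mol, about the same; the boat E-alkene path, 43.4 kcal/mol; the boat Z-alkene path, 45.2 kcal/mol. Take the two chair paths on their own. The barrier in electronic energy above the reactant at its lowest located minimum at ωB97M-V/def2-TZVP//B3LYP-D3(BJ)/def2-SVP in the gas phase of the chair Z-alkene path and that of the chair E-alkene path lie 0.8 kcal/mol apart, which counts as about the same. In the calculation, the chair Z-alkene path and the chair E-alkene path lie too close to name a winner. The boat paths stand beside the chair Z-alkene path as well. For the boat E-alkene path, the barrier in electronic energy above the reactant at its lowest located minimum at ωB97M-V/def2-TZVP//B3LYP-D3(BJ)/def2-SVP in the gas phase of the chair Z-alkene path lies 6.6 kcal/mol below that of the boat E-alkene path. For the boat Z-alkene path, the barrier in electronic energy above the reactant at its lowest located minimum at ωB97M-V/def2-TZVP//B3LYP-D3(BJ)/def2-SVP in the gas phase of the chair Z-alkene path lies 8.4 kcal/mol below that of the boat Z-alkene path.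

The functional used for the geometries gives a barrier of its own for each transition state. It comes to a barrier of 29.3 kcal/mol in electronic energy above the reactant at its lowest located minimum at B3LYP-D3(BJ)/def2-SVP in the gas phase on the chair Z-alkene path. Beside it stands a barrier of 30.7 kcal/mol in electronic energy above the reactant at its lowest located minimum at B3LYP-D3(BJ)/def2-SVP in the gas phase on the chair E-alkene path. Next comes a barrier of 35.1 kcal/mol in electronic energy above the reactant at its lowest located minimum at B3LYP-D3(BJ)/def2-SVP in the gas phase on the boat E-alkene path. Then comes a barrier of 36.9 kcal/mol in electronic energy above the reactant at its lowest located minimum at B3LYP-D3(BJ)/def2-SVP in the gas phase on the boat Z-alkene path.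

Each alkene product is reached by one boat path and one chair path. On the two sides of the reaction, in rising order of the reaction energy in electronic energy between the separate, relaxed molecules of the two sides at ωB97M-V/def2-TZVP//B3LYP-D3(BJ)/def2-SVP in the gas phase: the boat E-alkene path, -3.1 kcal/mol, and the chair E-alkene path, -3.1 kcal/mol, about the same; the boat Z-alkene path, -2.0 kcal/mol, and the chair Z-alkene path, -2.0 kcal/mol, about the same.

Does the reaction energy go along with the barrier here?

Among the four paths, in two of the three pairs that differ in both, the lower barrier in electronic energy above the reactant at its lowest located minimum at ωB97M-V/def2-TZVP//B3LYP-D3(BJ)/def2-SVP in the gas phase goes with the lower reaction energy between the separate, relaxed molecules of the two sides, in the other one with the higher: the two do not go one way together; in two further pairs the barrier differs though the reaction energy does not.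

Now the breaking bond, side by side over the four transition states. In rising order of the length of C1-C4 at the transition state: the chair E-alkene path, 2.01 Å; the chair Z-alkene path, 2.08 Å; the boat E-alkene path, 2.19 Å; the boat Z-alkene path, 2.23 Å.

Does the barrier go with the C1-C4 distance at the transition state?

Among the four paths, in every pair that differs in both, the lower barrier in electronic energy above the reactant at its lowest located minimum at ωB97M-V/def2-TZVP//B3LYP-D3(BJ)/def2-SVP in the gas phase goes with the shorter C1-C4 distance at the transition state.

The forming bond comes next. In rising order of the length of C7-C3 at the transition state: the chair E-alkene path, 2.11 Å; the chair Z-alkene path, 2.15 Å; the boat Z-alkene path, 2.28 Å, and the boat E-alkene path, 2.29 Å, about the same.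

Does the barrier go with the C7-C3 distance at the transition state?

Among the four paths, in every pair that differs in both, the lower barrier in electronic energy above the reactant at its lowest located minimum at ωB97M-V/def2-TZVP//B3LYP-D3(BJ)/def2-SVP in the gas phase goes with the shorter C7-C3 distance at the transition state; in one further pair the barrier differs though that distance does not.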